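Which bonds change in the step drawn here, between which labelled atoms, and what barrier does the calculation give for it? In `C/[CH:9]=[CH:5]/C(=[OH+])/[CH:6]=[CH:7]/C(F)(F)F>>C[C@H:9]1[CH+:5]C(O)=[CH:6][C@@H:7]1C(F)(F)F`, a methyl group sits on C9 and a trifluoromethyl group on C7, and each of these two carbons also bears one hydrogen. C5 and C6 bear one hydrogen each and stand on either side of the oxygen-bearing carbon. As drawn, from left to right, this step is a Nazarov cyclisation.

The reactant is an open chain of seven carbons, with no ring anywhere in it. Its formal positive charge stands on the oxygen, which bears one hydrogen and is drawn double to its carbon. Two carbon-carbon double bonds, C9-C5 and C6-C7, flank that carbon, each drawn trans. The atoms C9 and C7 are linked through C5, the oxygen-bearing carbon and C6, so a bond between them closes a ring of five atoms. One bond forms in this step, C9-C7, and no bond breaks. C9-C5 drops to a single bond. C6-C7 drops to a single bond. The carbon-oxygen bond is drawn double on the left and single on the right. The product is a five-membered carbocycle in which C9 bears the methyl group and one hydrogen, and C7 the trifluoromethyl group and one hydrogen, both drawn with a defined configuration. C5 carries the formal positive charge, and the oxygen-bearing carbon carries a neutral hydroxyl group and a double bond to C6.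

Electronic energies in the gas phase, barriers from the reactant at its lowest located minimum; both levels on geometries from B3LYP-D3(BJ)/def2-SVP. +0.9 kcal/mol: by so much this step's barrier moves from B3LYP-D3(BJ)/def2-SVP, 23.6 kcal/mol, to B3LYP-D3(BJ)/def2-TZVP, 24.5 kcal/mol. For that change the class's median is -0.4 kcal/mol over 130 steps computed alike; eight of ten lie between -1.5 kcal/mol and +0.2 kcal/mol; this step lies over the upper end of that span. Between B3LYP-D3(BJ)/def2-SVP and B3LYP-D3(BJ)/def2-TZVP the class's median move is small, -0.4 kcal/mol: on a next step of this class computed alike it is the allowance that counts: 1.1 kcal/mol around the barrier at B3LYP-D3(BJ)/def2-SVP with the median added, as in eight of ten or more of these steps. For this step the sum is 23.2 kcal/mol and the barrier at B3LYP-D3(BJ)/def2-TZVP 24.5 kcal/mol: 1.3 kcal/mol apart, outside the allowance; taken as it is, the barrier at B3LYP-D3(BJ)/def2-SVP misses that at B3LYP-D3(BJ)/def2-TZVP by 0.9 kcal/mol; this step is itself among the 130 steps counted.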